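`CC/[N:8]=[C:5](\c1cccnc1)[N:1](C)[C:7](C)=O`

Make C7-N8, break C7-N1: those are the two jobs in `CC/[N:8]=[C:5](\c1cccnc1)[N:1](C)[C:7](C)=O>>CC[N:8](/[C:5](c1cccnc1)=[N:1]/C)[C:7](C)=O`. As drawn, from left to right, this step is a 1,3-shift of an acyl group between the two nitrogens of an amidine.

The reactant is a neutral molecule built around C5, which carries three things: a pyridine ring, N8 and N1. The pyridine is a six-membered ring with one nitrogen, and the ring carbon bonded to C5 has one further ring carbon between it and that ring nitrogen. None of the ring's bonds changes in this step. N8 is drawn with a double bond to C5 and carries an ethyl group. The double bond is drawn with that ethyl group and the pyridine ring on the same side. N1 is drawn with a single bond to C5 and has two further partners, a methyl group and C7. C7 is the carbonyl carbon of the acetyl group, and it bears a methyl group of its own and a doubly bonded oxygen. Note to self: keep the two methyl groups apart, one on N1 and one on C7.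

Four bonds change. C7-N8 forms and C7-N1 breaks. N1-C5 rises to a double bond, and C5-N8 drops to a single bond. What is new in the product: N8 bears the ethyl group, the acetyl group and C5, while N1 bears its methyl group and the double bond to C5. That double bond is drawn with N8 and the methyl group on opposite sides. Both sides of the reaction have the same atoms and no formal charges.

Both barriers are electronic energies in the gas phase, counted from the reactant at its lowest located minimum, on geometries from B3LYP-D3(BJ)/def2-SVP. 33.2 kcal/mol at M06-2X/def2-TZVP, 31.5 kcal/mol at ωB97M-V/def2-TZVP: this step's barrier moves by -1.7 kcal/mol between the two. The 49 steps of its class computed alike show -1.7 kcal/mol in the median for that change, eight of ten between -2.0 kcal/mol and -1.3 kcal/mol: this step lies inside that span. A next step of this class computed alike: its barrier at M06-2X/def2-TZVP plus the class's median, give or take 0.4 kcal/mol, is what to expect at ωB97M-V/def2-TZVP: it held in eight of ten or more of these steps. For this step too the sum came within the allowance: 31.5 kcal/mol, 0.0 kcal/mol from its barrier at ωB97M-V/def2-TZVP; without the median added the miss is 1.7 kcal/mol; this step is one of the 49 steps counted.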